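Two bonds have to form in `CC(C)(C)[C:6]#[CH:1].C[B:4](Cl)[Cl:9]>>CC(C)(C)/[C:6](=[CH:1]/[B:4](C)Cl)[Cl:9]`, C1-B4 and C6-Cl9, and one has to break, B4-Cl9. As drawn, from left to right, this step is a haloboration of an alkyne, boron and the halogen adding to one side over four centres. Partner A is `[CH:1]#[C:6]C(C)(C)C`, which bears C1 and C6, and partner B is `C[B:4](Cl)[Cl:9]`, which bears B4 and Cl9. The left side shows C1-C6 drawn as a triple bond, the right side as a double bond. C1 carries a hydrogen and C6 carries the tert-butyl group. B4 carries a methyl group and two chlorine atoms, one of them Cl9, and on the right it keeps the methyl group and the other chlorine. On the right, Cl9 stands on C6 and B4 stands on C1, so the two ends of C1-C6 each gain a new neighbour.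

The drawing leaves several matters open. Does boron bind to C1 while Cl9 still holds on to B4? How far has each of the three bonds travelled by the saddle point? Which of the two new bonds has come further there? Which partner gives up electrons on the way, how high is the climb, and where does the step end?

The geometry comes next. The optimised transition state has 1.67 Å for C1-B4 and 2.54 Å for C6-Cl9 and 1.98 Å for B4-Cl9 at the transition state. At the two ends of the path stand a B4-Cl9 distance of 1.77 Å at the reactant end of the path, a C1-B4 distance of 1.55 Å at the product end of the path and a C6-Cl9 distance of 1.77 Å.

Progress along each bond is a matter of bond orders. Bond orders are Wiberg bond orders in the IAO basis and charges are IAO charges, at B3LYP-D3(BJ)/def2-SVP. Among the two new bonds, the bond order of C1-B4 at the transition state, 0.71, is larger than that of C6-Cl9, 0.19. C1-B4 has covered 66% of the way to its product bond order at the transition state, and at the transition state, C1-B4 is further along than B4-Cl9. The bond between the two alkyne carbons shows a bond order of 2.14 for C1-C6 at the transition state. For the saddle point as a whole, the three forming and breaking bonds have made 41% of their change in bond order on average; this is a central transition state.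

Which partner is giving electrons at this point? Partner A has given up 0.38 e of charge at the transition state, and partner B has taken up 0.38 e of charge at the transition state. The setting, unless another is named: electronic energy with zero-point energy, ωB97M-V/def2-TZVP//B3LYP-D3(BJ)/def2-SVP, the gas phase, with a barrier measured from the separated molecules. Among the frontier orbitals of the two partners, the gap from the HOMO of partner A to the LUMO of partner B at B3LYP-D3(BJ)/def2-SVP, 6.1 eV, is smaller than the gap from the HOMO of partner B to the LUMO of partner A at B3LYP-D3(BJ)/def2-SVP, 9.8 eV.

How high is the climb to this saddle point? The calculation gives a 12.4 kcal/mol barrier above the separated molecules, in electronic energy with zero-point energy at ωB97M-V/def2-TZVP//B3LYP-D3(BJ)/def2-SVP in the gas phase. Where does the step end? The two sides of the step are separated by a -13.5 kcal/mol reaction energy between the separate, relaxed molecules of the two sides, in electronic energy with zero-point energy at ωB97M-V/def2-TZVP//B3LYP-D3(BJ)/def2-SVP in the gas phase.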